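Two new bonds have to be made in `Cl/[CH:7]=[CH:3]/[CH:8]=[CH2:5].FC[CH:4]=[O:2]>>FC[C@H:4]1[CH2:5][CH:8]=[CH:3][C@H:7](Cl)[O:2]1`: C5-C4 and C7-O2. Now look at what the drawing asks of the bonds around them. C4-O2 drops to a single bond. C5-C8 drops to a single bond, and so does C3-C7. C8-C3 rises to a double bond. Walk round the new ring through C4, C5, C8, C3, C7 and O2, and you count six atoms in `FC[C@H:4]1[CH2:5][CH:8]=[CH:3][C@H:7](Cl)[O:2]1`, with chlorine on C7 and the fluoromethyl group on C4.

The step drawn here, read from left to right, is a hetero-Diels-Alder reaction of a diene with a heterodienophile.

What do you want to know about this step? How high is its barrier? And when somebody quotes you that barrier, what exactly is being quoted: counted from where, and with which method? Hold on to those questions while we fix the convention. The level is ωB97M-V/def2-TZVP//B3LYP-D3(BJ)/def2-SVP in the gas phase, the energies are given in electronic energy and a barrier is counted from the separated molecules, unless something else is named.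

So how high? In the transition state the reacting atoms form a ring of six atoms, and the shape is exo. For this saddle point the calculation finds a barrier of 22.9 kcal/mol above the separated molecules, in electronic energy at ωB97M-V/def2-TZVP//B3LYP-D3(BJ)/def2-SVP in the gas phase.

Is that the barrier? It is one number for it. You started from two molecules apart, yet the two partners can also meet in a complex, and that minimum at the reactant end of the path is a zero of its own. Count from there, and the same saddle point carries a barrier of 24.3 kcal/mol above the complex of the two partners, in electronic energy at ωB97M-V/def2-TZVP//B3LYP-D3(BJ)/def2-SVP in the gas phase.

Now step down to the level on which the geometries were optimised. How far apart do the two zeros lie there? Counted from the complex of the two partners the barrier in electronic energy at B3LYP-D3(BJ)/def2-SVP in the gas phase is 2.8 kcal/mol higher than counted from the separated molecules. Keep basis-set superposition in mind: with a double-zeta basis, partners that sit close use each other's basis functions, so the complex and the saddle point both come out a few kcal/mol too low relative to the separated molecules.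

Next question: what happens when you change the level? With the saddle point and the minima on both sides kept as optimised at B3LYP-D3(BJ)/def2-SVP, the barrier in electronic energy above the separated molecules in the gas phase comes to 17.4 kcal/mol at B3LYP-D3(BJ)/def2-SVP, 22.8 kcal/mol at M06-2X/def2-TZVP, 22.8 kcal/mol at ωB97X-D/6-311+G(d,p), 24.4 kcal/mol at ωB97X-D/def2-TZVP and 22.9 kcal/mol at ωB97M-V/def2-TZVP.

Now measure those values against the level of the geometries. In the first comparison, with B3LYP-D3(BJ)/def2-SVP as the reference, M06-2X/def2-TZVP//B3LYP-D3(BJ)/def2-SVP gives a barrier, counted from the separated molecules, that is 5.4 kcal/mol higher, in electronic energy in the gas phase. In the second, with B3LYP-D3(BJ)/def2-SVP as the reference, ωB97X-D/6-311+G(d,p)//B3LYP-D3(BJ)/def2-SVP gives a barrier, counted from the separated molecules, that is 5.4 kcal/mol higher, in electronic energy in the gas phase. In the third, with B3LYP-D3(BJ)/def2-SVP as the reference, ωB97X-D/def2-TZVP//B3LYP-D3(BJ)/def2-SVP gives a barrier, counted from the separated molecules, that is 7.0 kcal/mol higher, in electronic energy in the gas phase.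

One thing remains, the surroundings. What does a surrounding continuum do to the barrier? Take the first medium with its two models: the barrier, counted from the separated molecules, moves by 0.9 kcal/mol on the way from the gas phase into a conductor-like polarizable continuum model of acetonitrile, at B3LYP-D3(BJ)/def2-SVP, in electronic energy: the two values count as about the same, and the barrier, counted from the separated molecules, moves by 0.5 kcal/mol on the way from the gas phase into the SMD (solvation model based on density) continuum model of acetonitrile, at B3LYP-D3(BJ)/def2-SVP, in electronic energy: the two values count as about the same. Take the second medium the same way: the barrier, counted from the separated molecules, moves by 0.5 kcal/mol on the way from the gas phase into a conductor-like polarizable continuum model of toluene, at B3LYP-D3(BJ)/def2-SVP, in electronic energy: the two values count as about the same, and the barrier, counted from the separated molecules, moves by 0.3 kcal/mol on the way from the gas phase into the SMD (solvation model based on density) continuum model of toluene, at B3LYP-D3(BJ)/def2-SVP, in electronic energy: the two values count as about the same.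

Where does the step lead? The step shows a reaction energy of -32.4 kcal/mol between the minima at the two ends of the path, in electronic energy at B3LYP-D3(BJ)/def2-SVP in the gas phase. The path has a reaction energy of -33.2 kcal/mol between the minima at the two ends of the path, in electronic energy at ωB97M-V/def2-TZVP//B3LYP-D3(BJ)/def2-SVP in the gas phase.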